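`C[Se@@:9]([CH2:1][C:6](C(F)(F)F)=[CH2:2])=[O:7]`

The ring of atoms in which the bonds change has five members, Se9, O7, C2, C6 and C1, and the step is drawn as `C[Se@@:9]([CH2:1][C:6](C(F)(F)F)=[CH2:2])=[O:7]>>C[Se:9][O:7][CH2:2][C:6](C(F)(F)F)=[CH2:1]`. The reactant is an open-chain molecule built around one selenium atom. Se9 carries a methyl group, the oxygen O7 through a double bond, and the methylene carbon C1. C1 is joined to C6, the middle carbon of a three-carbon unit. C6 bears a trifluoromethyl group and is joined by a double bond to C2, a methylene end. The trifluoromethyl group is the one substituent on that unit, and it stands next to both C1 and C2. O7 attaches to the far end of the unit: C2-O7 forms as a new bond, and in the same step C1-Se9 breaks. C2-C6 drops to a single bond, C6-C1 rises to a double bond, and Se9-O7 drops to a single bond. In the product, O7 links Se9 to C2, Se9 carries the methyl group and O7, and C1 is the methylene end of the new double bond.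

This reaction's class has a card (a summary in numbers, counted over reactions of one class), which rests on 33 reactions of our own computing; each is, as drawn, a [2,3]-sigmatropic rearrangement of an allylic sulfoxide or selenoxide (the Mislow-Evans type); these reactions all start from allyl methyl selenoxide, or an allyl methyl selenoxide with a group on the middle carbon or an (E) group on the far end carbon of the allyl part. The setting: electronic energy, ωB97M-V/def2-TZVP//B3LYP-D3(BJ)/def2-SVP, the gas phase; a barrier is measured from the minimum at the reactant end of the path. Eight of ten barriers of the card lie between 14.9 kcal/mol and 19.0 kcal/mol; the median is 16.5 kcal/mol. Tried on its own members, each left out in turn, the median of the others misses the calculated barrier by 1.3 kcal/mol on the mean; 82% of these estimates lie within two kcal/mol. The estimate for this reaction is 16.6 kcal/mol: the median of the members beside it. The calculation on this reaction itself puts the barrier at 15.1 kcal/mol. Among the card's barriers this one lies inside the span that holds eight of ten. Estimate and calculation lie 1.5 kcal/mol apart, the estimate too high; on the mean the card errs by 1.3 kcal/mol, so this miss is about as large. At the saddle point, the card has C2-O7 between 2.06 Å and 2.15 Å in eight of ten reactions and estimates 2.12 Å; calculated: 2.04 Å; the card has C1-Se9 between 2.42 Å and 2.60 Å in eight of ten reactions and estimates 2.51 Å; calculated: 2.42 Å.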